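`O=C/[CH:4]=[CH:9]\[CH2:5][O:1][C:8]#[N:2]>>O=C[C@H:4]([N:2]=[C:8]=[O:1])[CH:9]=[CH2:5]`

`CC(C)O/[CH:4]=[CH:9]\[CH2:5][O:1][C:8]#[N:2]>>CC(C)O[C@@H:4]([CH:9]=[CH2:5])[N:2]=[C:8]=[O:1]`

The pair shown is made of two reactions of a single class: from left to right as drawn, a [3,3]-sigmatropic rearrangement of an allylic cyanate or thiocyanate to an isocyanate or isothiocyanate each time.

The single change between the two structures is the group on C4: a formyl group in the formyl member and, in the isopropoxy member, an isopropoxy group attached through its oxygen atom. On the left-hand side of each reaction stands an open-chain allylic cyanate. C4 is doubly bonded to C9, and C9 is bonded to the methylene carbon C5. C5 carries O1, and O1 carries the cyano carbon C8, which is triply bonded to N2. On the right-hand side stands an isocyanate, with its nitrogen N2 on C4 and with C9 and C5 making up a terminal vinyl group on the same carbon. For both reactions alike, the right-hand side has a new N2-C4 bond, and the O1-C5 bond is gone. C8-O1 rises to a double bond, and so does C5-C9. C9-C4 drops to a single bond, and N2-C8 is triple on the left and double on the right. The changed group stands directly on C4, an atom whose bonds change, on both sides: there it is attached to a doubly bonded carbon on the left and to a saturated carbon that holds N2, C9 and one hydrogen on the right.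

At neither level is a structure relaxed again: reactants and products stand as optimised at B3LYP-D3(BJ)/def2-SVP; which member has the lower, that is the more negative, reaction energy is said only for differences above 1.0 kcal/mol; either member's reaction energy is a difference between the reactant and the product, each at its lowest located minimum: right-hand side less left-hand side; the reaction energies compared are electronic ones, for the gas phase.

The reaction energies at B3LYP/def2-SVP are -27.9 kcal/mol (the formyl member) and -25.0 kcal/mol (the isopropoxy member); the difference comes to 2.9 kcal/mol, and the lower value belongs to the formyl member.

The formyl member's reaction energy at B3LYP-D3(BJ)/def2-SVP amounts to -28.7 kcal/mol, the isopropoxy member's to -25.0 kcal/mol, so that the formyl member lies 3.7 kcal/mol lower.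

Run the isopropoxy member's reaction forwards and the formyl member's backwards, on paper: the energy of that exchange is the isopropoxy member's reaction energy less the formyl member's.

Between B3LYP/def2-SVP and B3LYP-D3(BJ)/def2-SVP the shifts in reaction energy are -0.8 kcal/mol for the formyl member, 0.0 kcal/mol for the isopropoxy member: the difference goes from +2.9 kcal/mol to +3.7 kcal/mol, a change of 0.8 kcal/mol.

The count for this class covers 206 pairs built from 148 reactions: by size, reaction energies shift by 1.0 kcal/mol in the median and differences change by 0.7 kcal/mol; eight in ten differences change by no more than 1.4 kcal/mol; of 144 pairs with a lower member at B3LYP/def2-SVP, that member is still the lower at B3LYP-D3(BJ)/def2-SVP in 125, the other one in none, and the call is too close in 19; this pair was itself counted.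

For one more pair from the class, the difference at B3LYP-D3(BJ)/def2-SVP can be put equal to the one at B3LYP/def2-SVP, a rule that is off by 1.4 kcal/mol or less eight times out of ten; the lower member stays the lower in 125 of 144 pairs that can be ranked; single reaction energies are shifted more, but less than twice as much: 1.0 kcal/mol against 0.7 kcal/mol in the median; the 1.4 kcal/mol reflects how the differences scatter, not how accurate either level is.

The rule, applied to this pair, misses by 0.8 kcal/mol, within the 1.4 kcal/mol allowed; at B3LYP/def2-SVP as at B3LYP-D3(BJ)/def2-SVP, the lower reaction energy belongs to the formyl member.

How often such an estimate holds was counted on some computed cases of the class; for further cases it may hold less often.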